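Bonds to make in `CC(C)(C)[N:1]=[N+:9]=[N-:5].C[C:3](C)=[CH2:8]>>CC(C)(C)[N:1]1[N:9]=[N:5][CH2:8][C:3]1(C)C`: N1-C3 and N5-C8. Nothing is drawn as breaking. N1-N9 drops to a single bond, C3-C8 drops to a single bond, and N9-N5 is drawn double on both sides.

The step drawn here, read from left to right, is a 1,3-dipolar cycloaddition of an azide to an alkene.

Now the structures, for when I come back to this. The azide `CC(C)(C)[N:1]=[N+:9]=[N-:5]` carries a tert-butyl group on N1. Its three nitrogens form a chain, N1, N9, N5, with a formal positive charge on N9 and a formal negative charge on N5. The alkene `C[C:3](C)=[CH2:8]` has two methyl groups on C3, which holds no hydrogen, and C8 is a methylene end. The product `CC(C)(C)[N:1]1[N:9]=[N:5][CH2:8][C:3]1(C)C` is a five-membered ring. Going round it: N1, N9, N5, C8, C3, then back to N1. N1-C3 and N5-C8 are the two new bonds that close the ring. N1 keeps the tert-butyl group and C3 keeps both methyl groups. So the carbon with the methyl groups ends up on the nitrogen with the tert-butyl group, and the methylene carbon C8 ends up on the terminal nitrogen N5.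

Three things to pin down along the way: the place of the transition state, the height of the barrier, and the reaction energy. For the bonds, the bond orders are of Wiberg's kind, in the IAO basis. For the numbers, what follows is electronic energy at B3LYP-D3(BJ)/def2-SVP in the gas phase, with each barrier counted from the complex of the two partners, wherever nothing else is named.

The atoms to watch are N1, C3, N5 and C8: at 1% of the stretch of the path in which the bonds change, the electronic energy at B3LYP-D3(BJ)/def2-SVP in the gas phase is 11.4 kcal/mol above the complex of the two partners, with N1-C3 at 2.57 Å (bond order 0.05), N5-C8 at 2.57 Å (0.05).

Where does the transition state lie? The transition state comes at 43% of the stretch of the path in which the bonds change.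

How high does it stand above the complex of the two partners? This step has a barrier that comes to 21.6 kcal/mol above the complex of the two partners, in electronic energy at B3LYP-D3(BJ)/def2-SVP in the gas phase. Beside it stands a barrier that comes to 26.8 kcal/mol above the complex of the two partners, in electronic energy at ωB97M-V/def2-TZVP//B3LYP-D3(BJ)/def2-SVP in the gas phase.

And how far have the forming bonds moved there, by bond order? The two forming bonds have made 37% of their change in bond order at the transition state, on average: by that measure (under 40% early, over 60% late) it is early; where it lies on the way, in per cent of the stretch, is another measure. The path has a single stage.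

N1 and C3 are the pair with the substituents; N5 and C8 are the pair with the terminal nitrogen and the methylene end. Back at N1, C3, N5 and C8, at 50% of the stretch of the path in which the bonds change, the electronic energy at B3LYP-D3(BJ)/def2-SVP in the gas phase is 21.1 kcal/mol above the complex of the two partners, with N1-C3 at 2.18 Å (bond order 0.36), N5-C8 at 1.95 Å (0.53).

At 50% of that stretch the path is not yet at its end: the energy there lies 37.9 kcal/mol above the minimum at the product end of the path. The step carries a -16.8 kcal/mol reaction energy between the minima at the two ends of the path, in electronic energy at B3LYP-D3(BJ)/def2-SVP in the gas phase.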